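`O=S(=O)(Oc1ccc([CH:6]=[O:8])cc1Br)c1ccc2ccccc2c1.C/[CH:3]=[CH:5]\[N:1]1CCC[C@H]1[C:10](=O)[OH:11]`

At the transition state of this step, does H11 stand nearer to O11 or to O8? The reaction as drawn is `O=S(=O)(Oc1ccc([CH:6]=[O:8])cc1Br)c1ccc2ccccc2c1.C/[CH:3]=[CH:5]\[N:1]1CCC[C@H]1[C:10](=O)[OH:11]>>C[C@H:3]([C@@H:6](c1ccc(OS(=O)(=O)c2ccc3ccccc3c2)c(Br)c1)[OH:8])/[CH:5]=[N+:1]1\CCC[C@H]1[C:10](=O)[O-:11]`. As drawn, the step is an addition of a proline enamine to an aldehyde. In the substrate, C6 is the aldehyde carbon, doubly bonded to O8 and attached to a benzene ring. That ring also bears a bromine atom and, on the neighbouring ring carbon, the oxygen of a sulfonate ester with a naphthalene ring on sulfur. In the propanal proline enamine, C3 carries a methyl group and is double-bonded to C5, and C5 is attached to N1 of the five-membered ring. The ring carbon next to N1 bears the carboxylic acid group, whose carbon is C10 and whose O11 carries H11. Two bonds form, C6-C3 and O8-H11, and one breaks, H11-O11. C5-C3 drops to a single bond, N1-C5 rises to a double bond, and O8-C6 drops to a single bond. As drawn, the product has a positive formal charge on N1 and a negative one on O11.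

How long is the new carbon-carbon bond at the saddle point? The optimised transition state has C6-C3 measuring 1.85 Å at the transition state, beside C6-C3 measuring 1.57 Å at the product end of the path. And H11? H11-O11 at the transition state, 1.06 Å, is shorter than O8-H11, 1.43 Å. For reference, the calculation has H11-O11 measuring 0.98 Å at the reactant end of the path and O8-H11 measuring 0.99 Å at the product end of the path. Bond orders are Wiberg's, from GFN2-xTB. The three bonds that form or break appear with C6-C3 with a bond order of 0.51 at the transition state, O8-H11 with a bond order of 0.20 and H11-O11 with a bond order of 0.62. What of the neighbouring bonds? The enamine part of the transition state shows C5-C3 with a bond order of 1.28 and N1-C5 with a bond order of 1.47. The two oxygen sites show O8-C6 with a bond order of 1.36 and O11-C10 with a bond order of 1.26.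

How high is the saddle point, and where does the step end? Read electronic energy, gas phase, counted from the complex of the two partners, where nothing else is named. A neural network potential, OrbMol v2, supplied both geometries and energies. The step has a 15.5 kcal/mol barrier. It closes with a 2.9 kcal/mol reaction energy between the minima at the two ends of the path. Only one starting conformer was followed. The potential was trained to reproduce ωB97M-V/def2-TZVPD. The numbers include one correction fitted to DFT on like steps: the energy of the saddle point was lowered by three tenths of a kcal/mol.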